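We start at the reactant end of the path and write the whole step on the board: `N#C[C:6](=[CH2:5])[CH-:3][N+:1]#[C:9]c1ccc(Cl)cc1>>N#C[C:6]1=[CH:3][N:1]=[C:9](c2ccc(Cl)cc2)[CH2:5]1`. Let us read the left side atom by atom. C5 is a methylene end, double-bonded to C6. C6 carries the cyano group and is joined to C3. C3 holds one hydrogen and the formal negative charge. C3 is bonded to N1, which holds the formal positive charge, and N1 is triply bonded to C9. C9 carries the para-chlorophenyl ring. So we have an open chain with two formal charges on neighbouring atoms.

The step drawn here, read from left to right, is a 1,5-electrocyclisation of a C-vinyl nitrile ylide.

On the right side we count a ring of five atoms: C6, C3, N1, C9 and C5. The new ring carries the cyano group on C6 and the chlorophenyl ring on C9, and both formal charges are gone. No hydrogen moves: C5 is a methylene on both sides, and C3 keeps its one hydrogen.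

One bond is drawn as new: C9-C5 closes the ring. In the same step, C3-C6 rises to a double bond and C6-C5 drops to a single bond. N1-C9 is drawn triple on the left and double on the right.

On the board we mark C9-C5, with its length and its bond order. Charges are IAO charges and bond orders are Wiberg bond orders in the IAO basis. The setting, unless another is named: electronic energy, B3LYP-D3(BJ)/def2-SVP, the gas phase, with a barrier measured from the minimum at the reactant end of the path.

Now let us look at the gap between C9 and C5. 3% into the stretch of the path in which the bonds change, the electronic energy at B3LYP-D3(BJ)/def2-SVP in the gas phase stands at 8.0 kcal/mol above the minimum at the reactant end of the path; C9-C5 is 2.76 Å long (bond order 0.15).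

Where does the transition state lie? The transition state lies at 29% of the stretch of the path in which the bonds change.

How far has the bond change come at that saddle point? Judged by how far the bond change has come at the transition state, 24% (under 40% early, over 60% late), the transition state is early; the per cent of the stretch says where it lies on the way, which is another measure.

And how high is the saddle point? The climb comes out as a barrier that comes to 10.6 kcal/mol in electronic energy above the minimum at the reactant end of the path at B3LYP-D3(BJ)/def2-SVP in the gas phase. Beside it stands a barrier that comes to 8.6 kcal/mol in electronic energy above the minimum at the reactant end of the path at ωB97M-V/def2-TZVP//B3LYP-D3(BJ)/def2-SVP in the gas phase.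

Along the path the bonds change in one stage.

At what point along the stretch does C9-C5 reach the midpoint of its change? C9-C5 has made half of its change by 49% of the stretch of the path in which the bonds change.

We return to C9 and C5 once more, further along. 77% into the stretch of the path in which the bonds change, the electronic energy at B3LYP-D3(BJ)/def2-SVP in the gas phase stands at 12.3 kcal/mol below the minimum at the reactant end of the path; C9-C5 is 1.90 Å long (bond order 0.84). At 77% of that stretch the path is not yet at its end: the energy there lies 34.0 kcal/mol above the minimum at the product end of the path. The step as drawn carries a -46.3 kcal/mol reaction energy in electronic energy between the minima at the two ends of the path at B3LYP-D3(BJ)/def2-SVP in the gas phase. On the same geometries the more reliable ωB97M-V/def2-TZVP gives this step a reaction energy of -53.3 kcal/mol.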